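What is the barrier of this step at different levels of theory?

Start with the ring of atoms in which the bonds change: at the saddle point of `Cl[C:4]1=[CH:2]C[CH:3]=[CH:9]1.CC[C:8](C)=[S:7]>>CC[C@:8]1(C)[C@H:2]2C[C@H:3]([CH:9]=[C:4]2Cl)[S:7]1`, the reacting atoms C2, C4, C9, C3, S7 and C8 form a ring of six atoms, and the transition state is endo, with ethyl as the reference group. As drawn, from left to right, this step is a hetero-Diels-Alder reaction of a diene with a thiocarbonyl compound.

Now read the drawing atom by atom. C2-C8 forms, and C3-S7 forms. C4-C9 rises to a double bond. C2-C4 drops to a single bond, C9-C3 drops to a single bond, and C8-S7 drops to a single bond. The chlorine stays on C4, and C8 keeps its methyl and ethyl groups.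

The saddle point and the minima on both sides were optimised at B3LYP-D3(BJ)/def2-SVP in the gas phase. Every other level here is a single point on those structures. How high is the barrier at the geometry's own level? What does each other level give, and how large is its shift?

Here energies are given in electronic energy at B3LYP-D3(BJ)/def2-SVP in the gas phase and a barrier is counted from the separated molecules, unless something else is named. The calculation gives a barrier of 2.7 kcal/mol at B3LYP-D3(BJ)/def2-SVP in the gas phase, in electronic energy, above the separated molecules. For the step as a whole, it finds a -27.5 kcal/mol reaction energy at B3LYP-D3(BJ)/def2-SVP in the gas phase, in electronic energy, between the separate, relaxed molecules of the two sides.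

Next by name comes B3LYP/def2-SVP, with the basis set of the geometry's own level. Its single point yields a barrier of 14.7 kcal/mol at B3LYP/def2-SVP//B3LYP-D3(BJ)/def2-SVP in the gas phase, in electronic energy, above the separated molecules. The whole step comes out with a -15.3 kcal/mol reaction energy at B3LYP/def2-SVP//B3LYP-D3(BJ)/def2-SVP in the gas phase, in electronic energy, between the separate, relaxed molecules of the two sides. Set against B3LYP-D3(BJ)/def2-SVP, B3LYP/def2-SVP//B3LYP-D3(BJ)/def2-SVP raises the barrier, counted from the separated molecules, by 12.0 kcal/mol; both barriers are in electronic energy in the gas phase.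

Now take another basis set, in B3LYP/6-31G(d). On the same structures, this single point yields a barrier of 15.5 kcal/mol at B3LYP/6-31G(d)//B3LYP-D3(BJ)/def2-SVP in the gas phase, in electronic energy, above the separated molecules. The step as a whole shows a -14.1 kcal/mol reaction energy at B3LYP/6-31G(d)//B3LYP-D3(BJ)/def2-SVP in the gas phase, in electronic energy, between the separate, relaxed molecules of the two sides. Set against B3LYP-D3(BJ)/def2-SVP, B3LYP/6-31G(d)//B3LYP-D3(BJ)/def2-SVP raises the barrier, counted from the separated molecules, by 12.8 kcal/mol; both barriers are in electronic energy in the gas phase.

Two further names remain, each with its own basis set. The first is M06-2X/6-311+G(d,p), which brings a barrier of 6.6 kcal/mol at M06-2X/6-311+G(d,p)//B3LYP-D3(BJ)/def2-SVP in the gas phase, in electronic energy, above the separated molecules. Across the whole step, the calculation arrives at a -28.8 kcal/mol reaction energy at M06-2X/6-311+G(d,p)//B3LYP-D3(BJ)/def2-SVP in the gas phase, in electronic energy, between the separate, relaxed molecules of the two sides. Set against B3LYP-D3(BJ)/def2-SVP, M06-2X/6-311+G(d,p)//B3LYP-D3(BJ)/def2-SVP raises the barrier, counted from the separated molecules, by 3.9 kcal/mol; both barriers are in electronic energy in the gas phase.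

The second is ωB97M-V/def2-TZVP, which brings a barrier of 9.1 kcal/mol at ωB97M-V/def2-TZVP//B3LYP-D3(BJ)/def2-SVP in the gas phase, in electronic energy, above the separated molecules. From one side of the step to the other, the result is a -29.1 kcal/mol reaction energy at ωB97M-V/def2-TZVP//B3LYP-D3(BJ)/def2-SVP in the gas phase, in electronic energy, between the separate, relaxed molecules of the two sides. Set against B3LYP-D3(BJ)/def2-SVP, ωB97M-V/def2-TZVP//B3LYP-D3(BJ)/def2-SVP raises the barrier, counted from the separated molecules, by 6.4 kcal/mol; both barriers are in electronic energy in the gas phase.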